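`COC[C:6]#[N+:8][S-:3].C[C:1](c1c(F)c(F)c(F)c(F)c1F)=[O:5]`

Which bonds have to be made and which broken among the labelled atoms C6, N8, S3, C1 and O5? Look at the step as drawn: `COC[C:6]#[N+:8][S-:3].C[C:1](c1c(F)c(F)c(F)c(F)c1F)=[O:5]>>COC[C:6]1=[N:8][S:3][C@:1](C)(c2c(F)c(F)c(F)c(F)c2F)[O:5]1`. The step drawn here, read from left to right, is a 1,3-dipolar cycloaddition of a nitrile sulfide to a carbonyl group.

Two bonds are new on the product side: C6-O5 and S3-C1. And what is gone? No pair of atoms comes apart as drawn; what is lost is multiple bonding. The triple bond C6-N8 of the left side stands as a double bond on the right, and O5-C1 drops to a single bond.

What are the two molecules on the left? One is a short chain: a methoxy group sits on a methylene carbon, and that methylene carbon sits on C6. C6 is triply bonded to N8, and N8 is bonded to S3, with a formal positive charge on N8 and a formal negative charge on S3. The other is a ketone: C1 is double-bonded to O5 and carries a methyl group and a pentafluorophenyl ring.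

And the right side? You see a single molecule with no formal charges, built on a five-membered ring of one oxygen, one sulfur, one nitrogen and two carbons. What sits at C6 now? It holds its methoxymethyl group, O5 and a double bond to N8. C1 carries four different partners, namely O5, S3, the methyl group and the pentafluorophenyl ring, and the drawing gives that centre one defined configuration.

Both levels are run on one set of geometries, from B3LYP-D3(BJ)/def2-SVP; the energies are electronic, in the gas phase; reaction energies are differences between the separate, relaxed molecules of the two sides. From B3LYP/def2-SVP to B3LYP-D3(BJ)/def2-SVP this step's reaction energy goes from -22.2 kcal/mol to -31.3 kcal/mol; that is a shift of -9.1 kcal/mol. Among the 67 steps counted for this class, the same change of level shifts the reaction energy by -7.3 kcal/mol in the median, by -9.4 kcal/mol to -5.6 kcal/mol in eight of ten; this step is among those counted and lies inside that span. For a further step of this class, take 7.3 kcal/mol off its reaction energy at B3LYP/def2-SVP to estimate the one at B3LYP-D3(BJ)/def2-SVP, usually to within 2.1 kcal/mol, that span's farthest reach from its median; the margin tells how well the one level can stand in for the other in this class, not how accurate either is. Worked on this step, -22.2 kcal/mol less 7.3 kcal/mol makes -29.5 kcal/mol, against -31.3 kcal/mol at B3LYP-D3(BJ)/def2-SVP; the difference, 1.8 kcal/mol, is inside the margin; the rule aside, 9.1 kcal/mol separates the value at B3LYP/def2-SVP from the value at B3LYP-D3(BJ)/def2-SVP.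

How often such an estimate holds was counted on some computed cases of the class; for further cases it may hold less often.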